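`COc1cccc([S@@:7](=[O:9])[S:4][CH:6](C)C)c1`

H6-O9, H6-C6 and S4-S7 are the bonds to make and break in `COc1cccc([S@@:7](=[O:9])[S:4][CH:6](C)C)c1>>COc1cccc([S:7][OH:9])c1.C[C:6](C)=[S:4]`. As drawn, from left to right, this step is a syn elimination of a thiosulfinate over five centres, giving a thiocarbonyl compound and a sulfenic acid. On the left stands one molecule, the thiosulfinate `COc1cccc([S@@:7](=[O:9])[S:4][CH:6](C)C)c1`. S7 carries three partners: a benzene ring with a methoxy group meta to the sulfur, the doubly bonded oxygen O9, and S4. The drawing gives S7 a defined configuration. S4 has single bonds to S7 and C6. C6 carries two methyl groups and H6, its one hydrogen. On the right stand two molecules. The sulfenic acid `COc1cccc([S:7][OH:9])c1` has O9 bearing the former H6. Its S7 has two neighbours, a ring carbon and O9, and no configuration is drawn there. The thiocarbonyl compound `C[C:6](C)=[S:4]` is thioacetone, in which S4 is bound to C6 alone. H6 passes from C6 to O9, and H6-O9 is the new bond. H6-C6 breaks. S4-S7 breaks, and this cut separates the two product molecules. C6-S4 rises to a double bond, and S7-O9 drops to a single bond. At the transition state, H6, C6, S4, S7 and O9 make up a ring of five atoms. Reaction energies are differences between the separate, relaxed molecules of the two sides; the comparison is of electronic energies in the gas phase; the geometries come from B3LYP-D3(BJ)/def2-SVP and stay the same at both levels. This step's reaction energy reads 2.8 kcal/mol at B3LYP/def2-SVP and 12.2 kcal/mol at B3LYP-D3(BJ)/def2-SVP, a shift of +9.4 kcal/mol. Within the class, over 96 counted steps, the median shift is +7.7 kcal/mol, with eight of ten between +6.2 kcal/mol and +8.9 kcal/mol; not among those counted, this step lies over that span. For a further step of this class, add 7.7 kcal/mol to its reaction energy at B3LYP/def2-SVP to estimate the one at B3LYP-D3(BJ)/def2-SVP; 1.5 kcal/mol is the margin (how far that span reaches from its median); the margin tells how well the one level can stand in for the other in this class, not how accurate either is. On this step: 2.8 kcal/mol plus 7.7 kcal/mol gives 10.5 kcal/mol; at B3LYP-D3(BJ)/def2-SVP the calculation gives 12.2 kcal/mol, a gap of 1.7 kcal/mol, outside the margin; the rule aside, 9.4 kcal/mol separates the value at B3LYP/def2-SVP from the value at B3LYP-D3(BJ)/def2-SVP.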